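`COC[C:9]1=[C:10](C(C)(C)C)[O:1][C:4](=[O:8])[C:6]1=[O:2]`

A methoxymethyl group sits on C9 and a tert-butyl group on C10, and a double bond joins these two carbons. The ring of the reactant has five members, four carbons and one oxygen. C4 and C6 each carry a doubly bonded oxygen, O8 and O2, and O1 links C4 to C10. The step as drawn is `COC[C:9]1=[C:10](C(C)(C)C)[O:1][C:4](=[O:8])[C:6]1=[O:2]>>COC[C:9]([C:10](C(C)(C)C)=[O:1])=[C:6]=[O:2].[C-:4]#[O+:8]`.

As drawn, from left to right, this step is a loss of carbon monoxide from a furan-2,3-dione to an alpha-oxoketene.

Which bonds are gone? O1-C4 breaks and C4-C6 breaks, and the ring is open on the product side.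

What becomes of C4? With O8 it forms the small product `[C-:4]#[O+:8]`, carbon monoxide. It is drawn with a triple bond between C4 and O8, a formal negative charge on C4 and a formal positive charge on O8.

What is the larger product? It is the open chain `COC[C:9](=[C:6]=[O:2])[C:10](=[O:1])C(C)(C)C`. C6-C9 rises to a double bond, and C6 carries double bonds to both C9 and O2. C9-C10 drops to a single bond. O1-C10 rises to a double bond, and C10 is a ketone carbon bearing the tert-butyl group.

Is any bond new between atoms that were unbonded in the reactant? The drawing has none.

The comparison is of electronic energies in the gas phase; both levels are run on one set of geometries, from B3LYP-D3(BJ)/def2-SVP; a reaction energy is the difference between the separate, relaxed molecules of the two sides.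

This step's reaction energy reads 19.2 kcal/mol at B3LYP/def2-SVP and 22.3 kcal/mol at B3LYP-D3(BJ)/def2-SVP: the reaction energy shifts by +3.1 kcal/mol.

For this class (350 counted steps), the shift has a median of +3.0 kcal/mol, eight of ten from +2.6 kcal/mol to +3.2 kcal/mol; this step is among those counted and lies inside that span.

As to a further step of the class, the class's rule gives its reaction energy at B3LYP-D3(BJ)/def2-SVP as the one at B3LYP/def2-SVP plus 3.0 kcal/mol, give or take 0.4 kcal/mol, as far as that span reaches from the median; such a margin covers the move from one level to the other and says nothing of the error left at the second.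

For this step the rule yields 19.2 kcal/mol plus 3.0 kcal/mol, that is 22.2 kcal/mol, against 22.3 kcal/mol at B3LYP-D3(BJ)/def2-SVP; the difference, 0.1 kcal/mol, is inside the margin.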